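`c1ccc([C:2]#[N+:4][CH2-:6])cc1.N#CC[CH:7]=[CH2:1]`

Start at C7, the alkene carbon that carries the group that varies. C1, at the other end of the double bond, is a methylene end in both alkenes. The cyanomethyl member is drawn as `c1ccc([C:2]#[N+:4][CH2-:6])cc1.N#CC[CH:7]=[CH2:1]>>N#CC[C@H:7]1[CH2:6][N:4]=[C:2](c2ccccc2)[CH2:1]1`, and the formyl member as `c1ccc([C:2]#[N+:4][CH2-:6])cc1.O=C[CH:7]=[CH2:1]>>O=C[C@@H:7]1[CH2:6][N:4]=[C:2](c2ccccc2)[CH2:1]1`. The molecule `c1ccc([C:2]#[N+:4][CH2-:6])cc1` is the same in both reactions: C2 carries a phenyl group, and C6 is a methylene end joined to N4.

Which bonds must form? C2-C1 forms and C6-C7 forms in each reaction. The product of each is a five-membered ring.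

Where does the change sit? It sits on C7, an atom that takes up a new bond. In the formyl member the carbonyl carbon is bonded directly to C7, and in the cyanomethyl member a methylene stands between C7 and the cyano group.

What should that do to the barrier? The forecaster reasoned that the carbonyl group on C7 would be conjugated with the double bond and would lower the alkene's empty orbital. It reasoned that developing charge at the transition state would spread into that carbonyl group. The forecaster thought that the cyano group would pull only inductively through the methylene. It expected that alkene to behave like a plain monosubstituted olefin. The forecaster concluded that the formyl member would have the lower barrier. The forecaster guessed a size for the gap as well.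

Unless the sentence names something else, read every energy as electronic energy at ωB97M-V/def2-TZVP on geometries from B3LYP-D3(BJ)/def2-SVP in the gas phase and every barrier as measured from the separated molecules. On the direction of the effect, the blind forecast that the formyl member would have the lower barrier holds: the barrier in electronic energy above the separated molecules at ωB97M-V/def2-TZVP//B3LYP-D3(BJ)/def2-SVP in the gas phase for the formyl member, -1.0 kcal/mol, is lower than that for the cyanomethyl member, 5.2 kcal/mol. The blind forecast of 5.0 kcal/mol for the gap by which the formyl member would lie below the other, both barriers taken in electronic energy above the separated molecules at ωB97M-V/def2-TZVP//B3LYP-D3(BJ)/def2-SVP in the gas phase, came out 1.2 kcal/mol too small, which counts as a hit. In the calculation, the barrier in electronic energy above the separated molecules at ωB97M-V/def2-TZVP//B3LYP-D3(BJ)/def2-SVP in the gas phase of the formyl member lies 6.2 kcal/mol below that of the cyanomethyl member.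

What do the two transition states look like? The group stands on C7. The bond to ask about now is C6-C7, the new bond at that carbon. C6-C7 at the transition state of the formyl member, 2.74 Å, is longer than that bond at the transition state of the cyanomethyl member, 2.57 Å. Bond orders are Wiberg bond orders in the IAO basis, at B3LYP-D3(BJ)/def2-SVP. The share of its change in bond order that C6-C7 has made at the transition state of the formyl member, 11%, is smaller than that at the transition state of the cyanomethyl member, 24%.

And at the methylene end of the alkene? C2-C1 is the new bond there. C2-C1 at the transition state of the formyl member, 2.38 Å, is longer than that bond at the transition state of the cyanomethyl member, 2.31 Å. C2-C1 has made 26% of its change in bond order at the transition state of the cyanomethyl member, and C2-C1 has made 21% of its change in bond order at the transition state of the formyl member.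

How do the two new bonds compare inside one member? Set side by side, C6-C7 at the transition state of the cyanomethyl member, 2.57 Å, is longer than C2-C1, 2.31 Å, and C6-C7 at the transition state of the formyl member, 2.74 Å, is longer than C2-C1, 2.38 Å. At the transition state of the cyanomethyl member, C2-C1 and C6-C7 are about equally far along. The transition state is early in both members.

Where does the step end? The reaction energy in electronic energy between the separate, relaxed molecules of the two sides at ωB97M-V/def2-TZVP//B3LYP-D3(BJ)/def2-SVP in the gas phase for the formyl member, -77.0 kcal/mol, is higher than that for the cyanomethyl member, -79.7 kcal/mol.

The method behind the geometries has its own barriers, and the barrier in electronic energy above the separated molecules at B3LYP-D3(BJ)/def2-SVP in the gas phase for the cyanomethyl member, 1.6 kcal/mol, is higher than that for the formyl member, -4.6 kcal/mol.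

Does the C6-C7 distance go along with the barrier in this pair?

In this pair the lower barrier in electronic energy above the separated molecules at ωB97M-V/def2-TZVP//B3LYP-D3(BJ)/def2-SVP in the gas phase goes with the longer C6-C7 distance at the transition state.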